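`CCS/[CH:3]=[CH:9]/[CH:1]=[CH2:7].C[N:8]=[O:5]`

Bonds to make: C3-N8 forms and C7-O5 forms. Nothing breaks outright as drawn. Inside the diene, C3-C9 drops to a single bond, C1-C7 drops to a single bond, and C9-C1 rises to a double bond. In the nitroso partner, N8-O5 drops to a single bond.

The players are the diene `[CH2:7]=[CH:1]/[CH:9]=[CH:3]/SCC`, which carries an ethylthio group on C3, and the nitroso compound `C[N:8]=[O:5]`, with a methyl group on N8. With labels the whole step is `CCS/[CH:3]=[CH:9]/[CH:1]=[CH2:7].C[N:8]=[O:5]>>CCS[C@H:3]1[CH:9]=[CH:1][CH2:7][O:5][N:8]1C`. The sulfur-bearing end C3 goes to nitrogen and the methylene end C7 goes to oxygen. The product `CCS[C@H]1C=CCON1C` is a six-membered ring holding nitrogen and oxygen side by side.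

At the saddle point the reacting atoms form a ring of six atoms, and the approach is exo. The saddle point and the minima on both sides were optimised at B3LYP-D3(BJ)/def2-SVP in the gas phase; the other levels are single points on those geometries.

Questions for later me: how high is the barrier at the geometry's own level? By how much does the number differ once the energy is taken at each of the two other levels?

Convention before any energy: what follows is electronic energy at B3LYP-D3(BJ)/def2-SVP in the gas phase wherever nothing else is named, with each barrier counted from the separated molecules.

Shifts come ahead of the absolute values. For this saddle point, going from B3LYP-D3(BJ)/def2-SVP to ωB97M-V/def2-TZVP//B3LYP-D3(BJ)/def2-SVP, in electronic energy in the gas phase, raises the barrier, counted from the separated molecules, by 10.1 kcal/mol. For the remaining level, going from B3LYP-D3(BJ)/def2-SVP to ωB97X-D/6-311+G(d,p)//B3LYP-D3(BJ)/def2-SVP, in electronic energy in the gas phase, raises the barrier, counted from the separated molecules, by 8.3 kcal/mol.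

Now the barriers themselves, same order of levels: on the geometries optimised at B3LYP-D3(BJ)/def2-SVP, the saddle point's and those of the minima on both sides, the barrier in electronic energy above the separated molecules in the gas phase comes to 10.5 kcal/mol at B3LYP-D3(BJ)/def2-SVP, 20.6 kcal/mol at ωB97M-V/def2-TZVP and 18.8 kcal/mol at ωB97X-D/6-311+G(d,p).

Reaction energies get their own paragraph. At the geometry's own level the calculation finds a reaction energy of -37.1 kcal/mol in electronic energy between the separate, relaxed molecules of the two sides at B3LYP-D3(BJ)/def2-SVP in the gas phase. The next level has a reaction energy of -34.4 kcal/mol in electronic energy between the separate, relaxed molecules of the two sides at ωB97M-V/def2-TZVP//B3LYP-D3(BJ)/def2-SVP in the gas phase. The third single point comes out with a reaction energy of -34.7 kcal/mol in electronic energy between the separate, relaxed molecules of the two sides at ωB97X-D/6-311+G(d,p)//B3LYP-D3(BJ)/def2-SVP in the gas phase.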